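The forecaster thought of the five-membered ring before anything else, and it reasoned that this ring would be the seat of the whole change. That ring and the aryl group on it stand in the step as drawn, `CC(C)Cc1cccc[c:3]1-[c:8]1[n:6][o:4][c:2](=O)[o:1]1>>CC(C)Cc1cccc[c:3]1[N:6]=[C:8]=[O:1].O=[C:2]=[O:4]`. As drawn, from left to right, this step is a loss of carbon dioxide from a dioxazolone to an isocyanate (the Lossen type). The ring holds C8, N6, O4, C2 and O1, with a carbonyl oxygen on C2. C8 carries the aryl carbon C3, and an isobutyl group sits on the neighbouring ring carbon. Reading the two sides against each other, C3-N6 forms, while C3-C8, N6-O4 and C2-O1 break. C2 leaves with O4 and the carbonyl oxygen as carbon dioxide, and C8 stays bonded to N6 and O1 in the isocyanate.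

The forecaster reasoned that the aryl ring would bridge C8 and N6 through its pi system. The forecaster assumed that the alkyl-bearing ring would support the electron-poor nitrogen as the nitrogen-oxygen bond went. The forecaster argued that opening the ring, breaking the nitrogen-oxygen bond and moving a heavy aryl group would all cost energy. At the saddle point, cleavage of the nitrogen-oxygen bond should be advanced and ring opening should be under way, while the aryl migration should be partway along. C3-C8 should be stretched, and C3-N6 should still be long. The forecaster concluded that a transition state with bond breaking advanced and bond formation incomplete would be central.

The calculation locates a saddle point with a single imaginary frequency of 442i cm-1, and the path has a single stage. The forming bond is the place to begin, with C3-N6 measuring 1.39 Å at the product end of the path and C3-N6 measuring 2.14 Å at the transition state. The forecast of 2.20 Å for C3-N6 is 0.06 Å longer than the calculated value and counts as a hit. The bond that the aryl carbon gives up comes next, with C3-C8 measuring 1.47 Å at the reactant end of the path and C3-C8 measuring 1.53 Å at the transition state. The forecast of 1.80 Å for C3-C8 is 0.27 Å longer than the calculated value. The ring bonds that break start from N6-O4 measuring 1.41 Å at the reactant end of the path and C2-O1 measuring 1.38 Å. The optimised saddle point has N6-O4 measuring 1.95 Å at the transition state and C2-O1 measuring 2.05 Å.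

How far has each bond come? Here by bond order is meant the Wiberg bond order in the IAO basis, by charge the IAO charge, at B3LYP-D3(BJ)/def2-SVP. The aryl carbon's two bonds show a C3-N6 bond order of 0.19 at the transition state and a C3-C8 bond order of 0.85. In the ring the same structure has an N6-O4 bond order of 0.34 and a C2-O1 bond order of 0.24. Beside these stand a C8-O1 bond order of 1.47 and an O4-C2 bond order of 1.65. On the oxygen atoms of the ring, O1 carries -0.30 e on O1 at the reactant end of the path and -0.46 e on O1 at the transition state. Its partner O4 carries -0.21 e on O4 at the reactant end of the path and -0.32 e on O4 at the transition state.

The motion across the saddle point can be read from the imaginary mode. N6-O4 makes up 42% of the stretching of the four forming and breaking bonds in the imaginary mode, and C2-O1 makes up 37% of the stretching of the four forming and breaking bonds in the imaginary mode. C3-N6 makes up 20% of the stretching of the four forming and breaking bonds in the imaginary mode, and C3-C8 makes up 1% of the stretching of the four forming and breaking bonds in the imaginary mode. Progress in bond order gives the remaining view of this structure. C3-N6 stands at 17% of its change in bond order at the transition state, and C3-C8 stands at 20% of its change in bond order. N6-O4 stands at 66% of its change in bond order, and C2-O1 stands at 76% of its change in bond order. The four forming and breaking bonds have made 44% of their change in bond order on average, with a synchronicity of 0.61 at the transition state. The blind forecast that the transition state would be central holds: the transition state is central.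

The energies remain. Energies are given in electronic energy at ωB97M-V/def2-TZVP//B3LYP-D3(BJ)/def2-SVP in the gas phase, unless something else is named, and a barrier is counted from the minimum at the reactant end of the path. For the step as a whole the calculation gives a reaction energy of -43.7 kcal/mol in electronic energy between the minima at the two ends of the path at ωB97M-V/def2-TZVP//B3LYP-D3(BJ)/def2-SVP in the gas phase. The climb to the saddle point comes out as a barrier of 41.8 kcal/mol in electronic energy above the minimum at the reactant end of the path at ωB97M-V/def2-TZVP//B3LYP-D3(BJ)/def2-SVP in the gas phase. The blind forecast of 33.0 kcal/mol for the barrier in electronic energy above the minimum at the reactant end of the path at ωB97M-V/def2-TZVP//B3LYP-D3(BJ)/def2-SVP in the gas phase lies 8.8 kcal/mol under the calculated value.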